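The bonds to be made and broken come straight off the drawn reaction: `CCOC(=O)[C@H]1[C@H](C)[C@H:6]2[CH:5]=[CH:1][C@@H:3]1[N:7]=[N:2]2>>CCOC(=O)[C@H]1[C@H](C)[CH:6]=[CH:5][CH:1]=[CH:3]1.[N:2]#[N:7]`. As drawn, from left to right, this step is a retro-Diels-Alder loss of dinitrogen from the bicyclic adduct of an azine and an alkene.

C6-N2 and N7-C3 break. C6-C5 rises to a double bond, C3-C1 rises to a double bond, and C1-C5 drops to a single bond. N2-N7 is drawn as a double bond in the reactant and as a triple bond in dinitrogen.

The reactant is a bicycle of eight ring atoms, six of them carbon and two nitrogen. C3 and C6 are its bridgeheads, and each carries one hydrogen. One bridge is the nitrogen pair N7 and N2, another is the alkene pair C1 and C5, and the third is a pair of saturated carbons. Beside its hydrogen, C3 bears N7, C1 and the bridge carbon with the ethyl ester group. C6 bears N2, C5 and the bridge carbon with the methyl group.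

The product side holds two molecules. One is dinitrogen, made of N2 and N7. The other is a cyclohexadiene with six ring carbons, and its ethyl ester and methyl groups stand on neighbouring saturated carbons.

All energies are electronic energies in the gas phase; the geometries come from B3LYP-D3(BJ)/def2-SVP and stay the same at both levels; a reaction energy is the difference between the separate, relaxed molecules of the two sides. This step's reaction energy reads -39.3 kcal/mol at M06-2X/def2-TZVP and -37.2 kcal/mol at ωB97M-V/def2-TZVP; that is a shift of +2.1 kcal/mol. Among the 538 steps counted for this class, the shift has a median of +2.1 kcal/mol, eight of ten from +1.8 kcal/mol to +2.5 kcal/mol; among those counted, this step lies inside that span. Given a further step of the class, the reaction energy at ωB97M-V/def2-TZVP is estimated as the one at M06-2X/def2-TZVP plus 2.1 kcal/mol, usually to within 0.4 kcal/mol, that span's farthest reach from its median; the margin is on the shift between the two levels alone, not on how accurate either level is. Worked on this step, -39.3 kcal/mol plus 2.1 kcal/mol makes -37.2 kcal/mol: the value at ωB97M-V/def2-TZVP, to the tenth.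

How often such an estimate holds was counted on some computed cases of the class; for further cases it may hold less often.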